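`C/[C:3](=[N:9]\c1cccc(F)c1)[O:1][c:2]1ccccc1`

C2-N9 forms and C2-O1 breaks in the reaction `C/[C:3](=[N:9]\c1cccc(F)c1)[O:1][c:2]1ccccc1>>C[C:3]([N:9](c1cccc(F)c1)[c:2]1ccccc1)=[O:1]`. As drawn, from left to right, this step is a Chapman rearrangement.

The reactant `C/[C:3](=[N:9]\c1cccc(F)c1)[O:1][c:2]1ccccc1` is a neutral aryl imidate built on C3. This carbon bears a methyl group, a double bond to N9 and a single bond to O1. O1 is also bonded to C2, a carbon of an unsubstituted phenyl ring, and in this way the oxygen links C3 to that ring. N9 carries the second ring, a fluorophenyl group, with its fluorine meta to the ring carbon bonded to N9. The double bond between C3 and N9 is drawn with this fluorophenyl group on the same side as the methyl group, across from O1. C2 bears nothing beyond O1 and its two neighbouring ring carbons, and each of those neighbours carries a hydrogen. The fluorophenyl group stays on N9, and the methyl group stays on C3.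

Four bonds change. C2-O1 breaks and C2-N9 forms, so the phenyl ring is transferred from O1 to N9. O1-C3 rises to a double bond, and C3-N9 drops to a single bond. No atom is gained or lost, so reactant and product are isomers. The product `C[C:3](=[O:1])[N:9]([c:2]1ccccc1)c1cccc(F)c1` is a neutral tertiary amide: C3 now bears a carbonyl oxygen, O1, and N9 bears three single bonds, one of them to C2.

Both barriers are electronic energies in the gas phase, counted from the reactant at its lowest located minimum, on geometries from B3LYP-D3(BJ)/def2-SVP. Between B3LYP/def2-SVP and B3LYP-D3(BJ)/def2-SVP this step's barrier moves by -0.9 kcal/mol: from 43.0 kcal/mol to 42.1 kcal/mol. The class's own record, 117 steps computed alike: a median move of -0.3 kcal/mol, eight of ten from -1.6 kcal/mol to +0.2 kcal/mol: this step lies inside that span. A small median move, -0.3 kcal/mol: what counts on a next step of this class computed alike is the allowance, 1.3 kcal/mol around the barrier at B3LYP/def2-SVP with the median added: it held in eight of ten or more of these steps. This step's own sum, 42.7 kcal/mol, misses its barrier at B3LYP-D3(BJ)/def2-SVP by 0.6 kcal/mol: within the allowance; without the median added the miss is 0.9 kcal/mol; this step is one of the 117 steps counted.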